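In `CC(C)(C)[N+:5]([B-:4](Cl)(Cl)[CH2:1][CH:3]=[CH2:6])=[CH2:8]>>CC(C)(C)[N:5]([B:4](Cl)Cl)[CH2:8][CH2:6][CH:3]=[CH2:1]`, C6-C8 forms and C1-B4 breaks. In the same step C3-C1 rises to a double bond, while C6-C3 and N5-C8 each drop to a single bond. The chain C6, C3, C1, B4, N5, C8 runs through the reactant, and at the transition state these reacting atoms form a ring of six atoms. The reactant is drawn with a positive charge on N5 and a negative charge on B4; the product is drawn with neither. In the reactant B4 holds four bonds, to C1, to N5 and to two chlorines, and in the product it holds three.

One thing is changed: `[CH2:6]=[CH:3][CH2:1][B-:4](Cl)(Cl)[N+:5](=[CH2:8])C(C)(C)C` carries a tert-butyl group on N5, and `[CH2:6]=[CH:3][CH2:1][B-:4](Cl)(Cl)[N+:5](=[CH2:8])CC` carries an ethyl group there. The group sits on an atom of the ring, bonded directly to B4 and C8, the atoms that carry the bonds that break and form. What does exchanging one group for the other do to the barrier? How far has C6-C8 come at each transition state, and how far C1-B4? Where does each member end?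

For the energies that come next, unless the sentence names something else, read every energy as electronic energy at ωB97M-V/def2-TZVP on geometries from B3LYP-D3(BJ)/def2-SVP in the gas phase and every barrier as measured from the reactant at its lowest located minimum. Going from the tert-butyl member to the ethyl member lowers the barrier in electronic energy above the reactant at its lowest located minimum at ωB97M-V/def2-TZVP//B3LYP-D3(BJ)/def2-SVP in the gas phase by 1.2 kcal/mol, from 10.5 kcal/mol to 9.3 kcal/mol.

Turning to the transition states, the bond orders are of Wiberg's kind, in the IAO basis and the charges are IAO charges, at B3LYP-D3(BJ)/def2-SVP. C8 is bonded to N5, and C6-C8 is the bond to take up next, with C1-B4 beside it. Which of these has come further in the tert-butyl member? At the transition state of the tert-butyl member, C6-C8 is further along than C1-B4. And in the ethyl member? C6-C8 is further along than C1-B4 at the transition state of the ethyl member. Where do the two saddle points stand on their paths? The transition state is early in both members. Set bond by bond and atom by atom beside each other, the two members are about the same in the share of its change in bond order that C6-C8 has made, the share of its change in bond order that C1-B4 has made, the charge on C6, the charge on C1, the charge on B4 and the charge on C8, all at the transition state.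

The step ends at `[CH2:1]=[CH:3][CH2:6][CH2:8][N:5]([B:4](Cl)Cl)C(C)(C)C` and `[CH2:1]=[CH:3][CH2:6][CH2:8][N:5](CC)[B:4](Cl)Cl`, each with C3-C1 as a double bond and N5 bonded to B4 and C8. For these end points, the reaction energy in electronic energy between the reactant and the product, each at its lowest located minimum at ωB97M-V/def2-TZVP//B3LYP-D3(BJ)/def2-SVP in the gas phase for the ethyl member, -20.2 kcal/mol, is lower than that for the tert-butyl member, -17.4 kcal/mol. The two barriers can be read once more on the energies of the geometry calculation itself, where the barrier in electronic energy above the reactant at its lowest located minimum at B3LYP-D3(BJ)/def2-SVP in the gas phase for the tert-butyl member, 7.9 kcal/mol, is higher than that for the ethyl member, 6.6 kcal/mol.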